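In `CN(C)C(=O)[C@]1(C)C[C@H:1]2[C:5](=O)[O:6][C@@H:7]1[CH:4]=[CH:8]2>>O=[C:5]=[O:6].CN(C)C(=O)[C@]1(C)C[CH:1]=[CH:8][CH:4]=[CH:7]1`, the bonds that have to be broken are C1-C5 and C7-O6. No link between two separate atoms has to be made: what has to be made are second bonds between atoms already joined. C1-C8 rises to a double bond, C4-C7 rises to a double bond and O6-C5 rises to a double bond, while C8-C4 drops to a single bond.

As drawn, from left to right, this step is a retro-Diels-Alder loss of carbon dioxide from the bicyclic adduct of a 2-pyrone and an alkene.

What does the reactant `CN(C)C(=O)[C@]1(C)C[C@@H:1]2[CH:8]=[CH:4][C@H:7]1[O:6][C:5]2=O` hold? Its skeleton has two bridgehead carbons, C1 and C7, joined by three bridges of two atoms each. One bridge is C5 and O6, the lactone unit: C5 carries the carbonyl oxygen and is bonded to O6. The second bridge is C4 and C8, joined by a double bond. The third is a methylene group and a quaternary carbon.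

What stands at the reacting atoms? C1 bears one hydrogen and the methylene group of the third bridge. C7 bears one hydrogen and the quaternary carbon. That quaternary carbon carries a methyl group and a dimethylamide group, and so both of these groups stand next to C7 and neither stands on a reacting atom. C4 and C8 bear one hydrogen each, and C5 bears none.

What is new in the products? C5 and its two oxygens make up `O=[C:5]=[O:6]`, with C5 now double-bonded to each oxygen. The other product, `CN(C)C(=O)[C@@]1(C)[CH:7]=[CH:4][CH:8]=[CH:1]C1`, has a six-membered ring of carbon atoms only, and its new feature is the pair of double bonds C1-C8 and C4-C7, linked through C8-C4.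

In this class one molecule passes through the saddle point; level, geometries and harmonic frequencies: B3LYP-D3(BJ)/def2-SVP, gas phase; both barriers count from the reactant at its lowest located minimum. The energy that vibrations keep at absolute zero, the zero-point energy, differs between starting point and saddle point: that difference is added. The barrier goes from 34.6 kcal/mol in electronic energy to 32.1 kcal/mol with zero-point energy: by -2.5 kcal/mol. Four in five of 59 counted reactions of the class show a correction from -2.8 kcal/mol to -2.5 kcal/mol, median -2.7 kcal/mol. For a further reaction of the class: its electronic barrier less 2.7 kcal/mol, margin 0.2 kcal/mol: enough in at least four of five counted reactions. Here: 31.9 kcal/mol with the median correction, 32.1 kcal/mol by the calculation: 0.2 kcal/mol apart, inside the margin. This step's electronic barrier is better taken from ωB97M-V/def2-TZVP, which on the same geometries gives 42.8 kcal/mol.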